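As drawn, `C[c:1]1[n:11][cH:7][cH:2][n:10][n:3]1.N#CC[CH:9]=[CH2:6]>>C[C@@:1]12[N:11]=[CH:7][C@@H:2]([N:10]=[N:3]1)[C@@H:9](CC#N)[CH2:6]2` carries a methyl group on C1 and a cyanomethyl group on C9, and these are the only substituents other than hydrogen on the four carbon atoms at which a new bond forms. C2 and C9 each bear one hydrogen, C6 is a methylene end with two hydrogens, and C1 bears none. Next to C1 in the ring stand N3 and N11; next to C2 stand N10 and C7, and C7 bears one hydrogen. The cyano group stands one methylene carbon away from C9.

The step drawn here, read from left to right, is a Diels-Alder reaction of an azine with an alkene.

The azine is a six-membered ring of three nitrogen and three carbon atoms, which runs C1, N11, C7, C2, N10, N3 and back to C1. C1 and C2 face each other across this ring: N11 and C7 link them on one side, N3 and N10 on the other. The alkene is an open chain of four carbon atoms ending in the cyano group, with its double bond between C9 and C6.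

Two bonds form, and both join the alkene to the azine. C1-C6 forms between the methyl-bearing ring carbon and the methylene end. C2-C9 forms between the ring carbon that bears hydrogen and the alkene carbon that bears the cyanomethyl group. No bond breaks in the drawn reaction, and no fragment leaves. C6-C9 drops to a single bond. N3-N10 rises to a double bond, and N11-C7 rises to a double bond. C1-N3, C1-N11, N10-C2 and C7-C2 each drop to a single bond.

In the product, C1 and C2 are bridgeheads joined by three bridges of two atoms each: N11 and C7 with a double bond between them, N3 and N10 with a double bond between them, and C6 and C9 with a single bond between them. C1 now has four neighbours: the methyl carbon, N3, N11 and C6. C2 keeps its hydrogen, and C9 keeps the cyanomethyl group, whose cyano group is unchanged.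

A bond's progress is the share made of its change in Wiberg bond order from end to end of the path; the energies, electronic, in the gas phase, at B3LYP-D3(BJ)/def2-SVP, count from the complex of the two partners. 23.5 kcal/mol is the barrier, -8.7 kcal/mol the reaction energy. The saddle point in numbers: C1-C6 2.11 Å (bond order 0.41) and C2-C9 2.14 Å (bond order 0.39). The 210 steps of its class, computed alike, have a median of 42% for how far the two forming bonds have come at the saddle point, and eight of ten lie between 39% and 44%; here it is 42% on the mean: this step lies inside that span. These steps split at their median reaction energy, -7.0 kcal/mol: the more downhill half has its saddle points at a median of 41%, the other half at 43%: in this class the bonds have come less far at the saddle points of the more downhill steps; this step is of the more downhill half. Taken class by class, 87 classes computed alike: the classes' saddle points lie at a median of 27% in the third with the most downhill median reaction energies (-107.9 kcal/mol to -31.5 kcal/mol), 39% in the middle third, 51% in the third at the uphill end (-9.5 kcal/mol to +39.7 kcal/mol); this step's class, at -7.0 kcal/mol, belongs to the last third; for related steps textbooks know this direction, the more downhill the earlier the saddle point, as the Hammond postulate. On the same geometries the more reliable ωB97M-V/def2-TZVP gives this step a reaction energy of -14.3 kcal/mol. At ωB97M-V/def2-TZVP the median reaction energy for this step's class would be about -13 kcal/mol in place of -7.0 kcal/mol.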